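Which bonds change in the step `CC(=O)OC[C:4](=[CH2:3])[CH2:6][N:2]=[N+:5]=[N-:9]>>CC(=O)OC[C:4]([CH2:3][N:9]=[N+:5]=[N-:2])=[CH2:6]`, and how high is its barrier?

The bond to be made is N9-C3, and the bond to be broken is N2-C6. The step drawn here, read from left to right, is a [3,3]-sigmatropic shift of an allylic azide (Winstein rearrangement). The molecules on the two sides of this step are the same, though atoms have changed places: the step is degenerate.

The reactant contains a three-carbon unit with C4 at its centre. C4 is joined by a double bond to the methylene carbon C3 and by a single bond to the methylene carbon C6. C4 also carries a third substituent, a methylene group bound to the oxygen of an acetate ester. C6 bears the azide group through N2, and the chain runs from N2 through N5 to the terminal N9, with a formal positive charge on N5 and a formal negative charge on N9. C3 carries two hydrogens and nothing else.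

In the product, the new N9-C3 bond makes C3 the methylene carbon that bears the azide group. C4-C3 drops to a single bond, C6-C4 rises to a double bond, and C6 is the bare methylene end. N2 is now the terminal nitrogen and bears the formal negative charge.

Harmonic frequencies, geometries and energies all come from B3LYP-D3(BJ)/def2-SVP, gas phase; both barriers are heights above the reactant at its lowest located minimum; throughout this class one molecule passes through the saddle point. A barrier with zero-point energy is the electronic barrier plus the change in the energy that vibrations retain at absolute zero. With zero-point energy the barrier of this step reads 24.3 kcal/mol, in electronic energy 25.3 kcal/mol: they differ by the correction, -1.0 kcal/mol. The median of the corrections over 141 counted steps of this class is -1.3 kcal/mol; between -1.6 kcal/mol and -1.1 kcal/mol lie four of five; the step told here lies over that range. The electronic barrier of a further step, lowered by 1.3 kcal/mol, estimates the barrier with zero-point energy; the margin, 0.3 kcal/mol, was enough for at least four in five counted steps. What the median correction gives here, 24.0 kcal/mol, misses the computed 24.3 kcal/mol by 0.3 kcal/mol: inside the margin; the margin is the longer of that range's two sides from the median, so a step beyond the end nearer the median can still lie inside it.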